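`C[C:5](=[CH2:9])[C:6](F)=[CH2:4].C[CH:2]=[O:8]>>C[C:5]1=[C:6](F)[CH2:4][O:8][C@H:2](C)[CH2:9]1`

`C[C:5](=[CH2:9])[C:6](F)=[CH2:4].FC(F)(F)[CH:2]=[O:8]>>C[C:5]1=[C:6](F)[CH2:4][O:8][C@H:2](C(F)(F)F)[CH2:9]1`

One class holds both reactions shown: taken from left to right as drawn, either one is a hetero-Diels-Alder reaction of a diene with a heterodienophile.

One change separates the two drawings: the methyl member has a methyl group on C2 where the trifluoromethyl member has a trifluoromethyl group. On the left-hand side of each reaction stand two molecules. One is the diene, a carbon chain C9, C5, C6, C4 with double bonds C9-C5 and C6-C4, carrying a methyl group on C5 and fluorine on C6. The other is an aldehyde, its carbon C2 double-bonded to O8 and bearing the varied group. On the right-hand side stands one molecule, a six-membered ring of C5, C6, C4, O8, C2 and C9. For both reactions, two bonds form: C9-C2 and C4-O8 are new. C9-C5 and C6-C4 each drop to a single bond, C2-O8 drops to a single bond, and C5-C6 rises to a double bond. The varied group sits directly on C2, an atom whose bonds change, on each side of the reaction. On the left, C2 is the aldehyde carbon. On the right, C2 is the ring carbon between O8 and C9.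

The level B3LYP-D3(BJ)/def2-SVP and the gas phase are common to the four reaction energies; lower means further towards the negative; at 1.0 kcal/mol or less apart, two reaction energies are too close to call; the structures of reactants and products were optimised once, at B3LYP-D3(BJ)/def2-SVP, and their harmonic frequencies come from that level too; either member's reaction energy is a difference between the separate, relaxed molecules of the two sides: right-hand side less left-hand side; the conditions behind a free energy are an ideal gas at 1 atm for each molecule, and 298.15 K; a product that is one molecule has less free motion than the two reactants had, and only the free energy counts that loss of entropy.

In electronic energy the reaction energy of the methyl member is -26.3 kcal/mol and that of the trifluoromethyl member -35.3 kcal/mol, so that the trifluoromethyl member lies 9.0 kcal/mol lower.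

In free energy, -7.6 kcal/mol is computed as the reaction energy of the methyl member, -16.4 kcal/mol as that of the trifluoromethyl member; the difference comes to 8.8 kcal/mol, and the lower value belongs to the trifluoromethyl member.

Run the trifluoromethyl member's reaction forwards and the methyl member's backwards, on paper: the energy of that exchange is the trifluoromethyl member's reaction energy less the methyl member's.

The step from electronic energy to free energy changes the reaction energy of the methyl member by +18.7 kcal/mol and that of the trifluoromethyl member by +18.9 kcal/mol; the difference was -9.0 kcal/mol and becomes -8.8 kcal/mol: a change of 0.2 kcal/mol.

From 470 reactions of this class 479 pairs were formed and counted: one reaction energy shifts by 18.9 kcal/mol and a pair's difference by 0.3 kcal/mol (median sizes); in eight pairs out of ten the difference changes by 0.7 kcal/mol at most; 337 pairs can be ranked in electronic energy, and in free energy the ranking is unchanged in 317, reversed in none and lost, as too close, in 20; this pair was itself counted.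

If a further pair from the class is to be judged, the difference in electronic energy is kept as the estimate in free energy, with 0.7 kcal/mol either way covering eight cases out of ten; in 317 of the 337 ranked pairs the lower member stays the same; single reaction energies are shifted at least twice as much, 18.9 kcal/mol against 0.3 kcal/mol in the median; agreement between the two settings is counted; the accuracy of the harmonic treatment is a separate matter.

Held against that rule, this pair's difference changes by 0.2 kcal/mol, within the rule's 0.7 kcal/mol; and the trifluoromethyl member keeps the lower reaction energy from electronic energy to free energy.

How often such an estimate holds was counted on some computed cases of the class; for further cases it may hold less often.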